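The ring in which the bonds change has five atoms, and the reaction as drawn names them: `CC(=O)[C:4](C(C)=O)=[S+:5][O-:1].CS[CH:7]=[CH2:3]>>CS[C@H:7]1[C:4](C(C)=O)(C(C)=O)[S:5][O:1][CH2:3]1`. C4, S5 and O1 come from `CC(=O)C(=[S+][O-])C(C)=O`; C7 and C3 come from `C=CSC`. As drawn, from left to right, this step is a 1,3-dipolar cycloaddition of a sulfine (a thiocarbonyl oxide) to an alkene.

In the sulfine, C4 carries two acetyl groups and is doubly bonded to S5, and S5 carries O1; the drawing places a formal positive charge on S5 and a formal negative charge on O1. In the alkene, C7 bears the methylthio group and C3 is the methylene end. Two bonds form, C4-C7 and O1-C3, one at each end of the three-atom unit C4, S5, O1. C4-S5 and C7-C3 each drop to a single bond. In the product, `CS[C@@H:7]1[CH2:3][O:1][S:5][C:4]1(C(C)=O)C(C)=O`, the ring runs C7, C4, S5, O1, C3 and back to C7, with both acetyl groups on C4 and the methylthio group on C7. The transition state on this path is endo, the reference group being the methylthio group.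

What the drawing leaves open is the course of the path: where the transition state stands, how high it lies, and in what sequence the two new bonds arise. The path runs in one stage. For the account of that path, here the level is B3LYP-D3(BJ)/def2-SVP in the gas phase, energies are told in electronic energy and a barrier is measured from the complex of the two partners, save where something else is named. Throughout, by bond order is meant the Wiberg bond order in the IAO basis.

The pairs to watch are C4 with C7 and O1 with C3: 3% into the stretch of the path in which the bonds change, the electronic energy at B3LYP-D3(BJ)/def2-SVP in the gas phase stands at 8.7 kcal/mol above the complex of the two partners; C4-C7 is 2.86 Å long (bond order 0.03), O1-C3 is 2.46 Å long (0.09).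

Where does the transition state lie? 39% of the stretch of the path in which the bonds change lies before the transition state. How high does it stand? The climb comes out as a 19.8 kcal/mol barrier in electronic energy above the complex of the two partners at B3LYP-D3(BJ)/def2-SVP in the gas phase. Beside it stands a 27.6 kcal/mol barrier in electronic energy above the complex of the two partners at ωB97M-V/def2-TZVP//B3LYP-D3(BJ)/def2-SVP in the gas phase.

How far have the forming bonds come at that saddle point? At the transition state the two forming bonds stand, on average, at 37% of their change in bond order; under 40% counts as early and over 60% as late, so it is early; the per cent of the stretch measures something else, the place on the way. Which of C4-C7 and O1-C3 has come further there? At the transition state, O1-C3 is further along than C4-C7. Do the two bonds change together or one after the other? Along the path O1-C3 changes before C4-C7. In figures, O1-C3 reaches half of its change at 37% of the stretch of the path in which the bonds change, while C4-C7 reaches half of its change at 71% of that stretch.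

The bond to look at next is C4-C7, with O1-C3 beside it. 76% into the stretch of the path in which the bonds change, the electronic energy at B3LYP-D3(BJ)/def2-SVP in the gas phase stands at 5.3 kcal/mol above the complex of the two partners; C4-C7 is 2.12 Å long (bond order 0.56), O1-C3 is 1.44 Å long (0.93). From the point at 76% of that stretch the energy has 30.3 kcal/mol yet to fall to the minimum at the product end of the path. The step has a -25.0 kcal/mol reaction energy in electronic energy between the minima at the two ends of the path at B3LYP-D3(BJ)/def2-SVP in the gas phase.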